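Student: Looking only at the structures, how much of this step's barrier and transition state can one foresee?

Tutor: Take a forecaster who had the structures, the bonds that change, the level and the medium in front of it, and no number of the calculation. The step it looked at is this one: `CC(=O)OC[C:3](=[C:6]=[O:7])[C:4](C)=[O:5].FC(F)(F)[CH:2]=[O:1]>>CC(=O)OC[C:3]1=[C:4](C)[O:5][C@H:2](C(F)(F)F)[O:1][C:6]1=[O:7]`. The step drawn here, read from left to right, is a [4+2] cycloaddition of an alpha-oxoketene with a carbonyl compound to a 1,3-dioxin-4-one. Partner A is `CC(=O)OC[C:3](=[C:6]=[O:7])[C:4](C)=[O:5]`, which bears C3, C4, O5, C6 and O7, and partner B is `[O:1]=[CH:2]C(F)(F)F`, which bears O1 and C2.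

Now read the structures slowly. In partner A, C3 carries the side chain with the ester group and is bonded to C4 and C6. C4 bears a methyl group and the ketone oxygen O5, and C6 is the central carbon of the ketene, doubly bonded to O7. Partner B is an aldehyde, with the trifluoromethyl group on C2 and O1 as its carbonyl oxygen. Two bonds form, O5-C2 and C6-O1. In the same step C4-C3 rises to a double bond, while O5-C4, C3-C6 and C2-O1 each drops to a single bond. The product is drawn with a six-membered ring.

Follow the forecaster from these drawings. The forecaster reasoned that C6 would be highly electrophilic between its two cumulated double bonds. The lone pair of O1 should therefore engage C6 strongly, and the C6-O1 contact should be the tighter of the two. The forecaster judged O5 to be a weak nucleophile. It expected O5-C2 to stay long even with the trifluoromethyl group making C2 electrophilic. The forecaster reasoned from a reactive cumulene and two strong new single bonds to a figure for the barrier. The forecaster concluded that the transition state should be early with the ring still open.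

Now to the calculation, one item at a time. The path runs in one stage. The optimised saddle point has O5-C2 measuring 1.99 Å at the transition state. The forecast of 2.15 Å for O5-C2 is 0.16 Å longer than the calculated value. Turning to the other new bond, the same structure has C6-O1 measuring 2.10 Å. The forecast of 1.75 Å for C6-O1 is 0.35 Å shorter than the calculated value. The guess that C6-O1 would be the tighter of the two contacts does not hold: O5-C2 is the shorter at this saddle point. For scale, the finished ring has O5-C2 measuring 1.41 Å at the product end of the path and C6-O1 measuring 1.39 Å.

Lengths are one measure, and bond orders are another. By bond order is meant the Wiberg bond order in the IAO basis, by charge the IAO charge, at B3LYP-D3(BJ)/def2-SVP. The saddle point carries an O5-C2 bond order of 0.29 at the transition state and a C6-O1 bond order of 0.20. Among the bonds already present in the partners, the same structure has a C4-C3 bond order of 1.22, an O5-C4 bond order of 1.57 and a C3-C6 bond order of 1.38. The aldehyde carbonyl shows a C2-O1 bond order of 1.65, and the ketene end shows a C6-O7 bond order of 2.12. How far have the two new bonds come? O5-C2 stands at 28% of its change in bond order, and C6-O1 stands at 20% of its change in bond order. The two forming bonds have made 24% of their change in bond order on average. On the look of the transition state, the blind forecast that the transition state would be early holds: this is an early transition state.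

What about the electrons between the partners? Partner A has the HOMO of partner A at -7.0 eV at B3LYP-D3(BJ)/def2-SVP and the LUMO of partner A at -1.4 eV at B3LYP-D3(BJ)/def2-SVP, and partner B has the HOMO of partner B at -8.3 eV at B3LYP-D3(BJ)/def2-SVP and the LUMO of partner B at -2.2 eV at B3LYP-D3(BJ)/def2-SVP. The gap from the HOMO of partner A to the LUMO of partner B at B3LYP-D3(BJ)/def2-SVP, 4.8 eV, is smaller than the gap from the HOMO of partner B to the LUMO of partner A at B3LYP-D3(BJ)/def2-SVP, 6.9 eV. At the saddle point, partner A has given up 0.08 e of charge at the transition state, and partner B has taken up 0.08 e of charge at the transition state.

Energies come next. For these, unless something else is named, an energy here is an electronic energy at ωB97M-V/def2-TZVP on geometries from B3LYP-D3(BJ)/def2-SVP in the gas phase, and a barrier is counted from the separated molecules. The price of reaching the saddle-point geometry appears as an electronic distortion energy of partner A of 13.1 kcal/mol at B3LYP-D3(BJ)/def2-SVP in the gas phase. For the aldehyde the figure is an electronic distortion energy of partner B of 4.9 kcal/mol at B3LYP-D3(BJ)/def2-SVP in the gas phase. Set against those costs stands an electronic interaction energy of -17.5 kcal/mol between the two distorted partners at the transition state at B3LYP-D3(BJ)/def2-SVP in the gas phase. From end to end, the step comes to a reaction energy of -34.1 kcal/mol in electronic energy between the separate, relaxed molecules of the two sides at ωB97M-V/def2-TZVP//B3LYP-D3(BJ)/def2-SVP in the gas phase.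

Now the question you began with, the barrier itself. Keeping the structures of the saddle point and of the minima on both sides as B3LYP-D3(BJ)/def2-SVP gave them, the barrier in electronic energy above the separated molecules in the gas phase is 6.7 kcal/mol at B3LYP/6-31G(d), 5.4 kcal/mol at B3LYP-D3(BJ)/def2-TZVP, 3.5 kcal/mol at M06-2X/6-31G(d) and 5.4 kcal/mol at ωB97M-V/def2-TZVP. The blind forecast of 11.0 kcal/mol for the barrier in electronic energy above the separated molecules at ωB97M-V/def2-TZVP//B3LYP-D3(BJ)/def2-SVP in the gas phase lies 5.6 kcal/mol over the calculated value.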